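`OC[C:6](/[CH:5]=[CH:9]\[CH:8]=[CH2:4])=[CH2:1]>>OC[C:6]1=[CH:5][CH:9]=[CH:8][CH2:4][CH2:1]1`

`CC(C)(C)O[C:6](/[CH:5]=[CH:9]\[CH:8]=[CH2:4])=[CH2:1]>>CC(C)(C)O[C:6]1=[CH:5][CH:9]=[CH:8][CH2:4][CH2:1]1`

One class holds both reactions shown: taken from left to right as drawn, either one is a 6 pi electrocyclic ring closure.

The hydroxymethyl member and the tert-butoxy member share one carbon framework, and the same bonds change in both. The left-hand side of each is an open chain of six carbons, linked in the sequence C1, C6, C5, C9, C8, C4, with double bonds at C6-C1, C9-C5 and C4-C8 and a methylene end at each of C1 and C4. The right-hand side of each is one molecule with a six-membered carbon ring that contains two double bonds. The bond that the right-hand side has and the left-hand side lacks is C4-C1, which forms and closes the ring. No link between two carbons is gone, but three double bonds are: C6-C1, C9-C5 and C4-C8 each drop to a single bond. C5-C6 and C8-C9 each rise to a double bond. The one group changed is the substituent on C6: a hydroxymethyl group, bound through its carbon, in the hydroxymethyl member, and a tert-butoxy group, bound through its oxygen, in the tert-butoxy member. On both sides of each reaction this group sits directly on C6, an atom whose bonds change, and C6 is bonded to C1, one end of the new bond.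

Lower means more negative or less positive, and a lower member is named only where the two differ by more than 1.0 kcal/mol; the structures of reactants and products were optimised once, at B3LYP-D3(BJ)/def2-SVP, and their harmonic frequencies come from that level too; both reaction energies are defined alike: the difference between the reactant and the product, each at its lowest located minimum, with the left-hand side subtracted; the reaction energies compared come from the single level B3LYP-D3(BJ)/def2-SVP, for the gas phase; the conditions behind a free energy are an ideal gas at 1 atm for each molecule, and 298.15 K.

The hydroxymethyl member's reaction energy in electronic energy amounts to -20.1 kcal/mol, the tert-butoxy member's to -19.5 kcal/mol; neither is named as the lower, since 0.6 kcal/mol is too close to call.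

In free energy the hydroxymethyl member shows a reaction energy of -17.5 kcal/mol, the tert-butoxy member one of -16.2 kcal/mol; the two differ by 1.3 kcal/mol, with the hydroxymethyl member the lower.

The difference, the tert-butoxy member's reaction energy less the hydroxymethyl member's, is itself a reaction energy: that of a formal exchange, the tert-butoxy member's reaction run forwards and the hydroxymethyl member's run backwards.

Between electronic energy and free energy the shifts in reaction energy are +2.6 kcal/mol for the hydroxymethyl member, +3.3 kcal/mol for the tert-butoxy member; with its sign, the difference is +0.6 kcal/mol before and +1.3 kcal/mol after the change, 0.7 kcal/mol apart.

For 146 counted pairs from 97 reactions of the class, this change of the kind of energy shifts a reaction energy by 3.2 kcal/mol and the difference within a pair by 0.2 kcal/mol, median sizes; in eight pairs out of ten the difference changes by at most 0.7 kcal/mol; of 101 pairs with a lower member in electronic energy, that member is still the lower in free energy in 84, the other one in none, and the call is too close in 17; the pairs counted for the class include this pair.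

If a further pair from the class is to be judged, no correction is applied: the difference in electronic energy is taken over in free energy, and eight times out of ten that misses by 0.7 kcal/mol or less; the ranking is kept in 84 of 101 ranked pairs; a difference changes by 0.2 kcal/mol in the median, a reaction energy on its own shifts by 3.2 kcal/mol: at least twice as much; the accuracy of the harmonic treatment is not what these counts test.

Held against that rule, this pair's difference changes by 0.7 kcal/mol, within the rule's 0.7 kcal/mol; the call is too close in electronic energy; in free energy the lower reaction energy belongs to the hydroxymethyl member.

How often such an estimate holds was counted on some computed cases of the class; for further cases it may hold less often.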